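`CS[C:5](=[S:4])[O:3][c:8]1ccc(OC(C)C)cc1`

How far apart do two kinds of calculation put the barrier of this step, and what may be allowed for on a next step of its class? The reacting carbon C5 carries three groups in the reactant: a methylsulfanyl group, the doubly bonded sulfur S4 and the oxygen O3. O3 is the bridge to an aromatic ring, which it joins at C8. The step as drawn is `CS[C:5](=[S:4])[O:3][c:8]1ccc(OC(C)C)cc1>>CS[C:5]([S:4][c:8]1ccc(OC(C)C)cc1)=[O:3]`. As drawn, from left to right, this step is a 1,3 shift of an aryl group from oxygen to sulfur in O-aryl thiono compounds. The ring is a six-membered carbocycle with two oxygen substituents: O3 at C8, and an isopropoxy group on the ring carbon para to C8. C8 bears no hydrogen, and each of its two ring neighbours bears one. In the reactant the four atoms C8, O3, C5 and S4 make an open chain, with S4 at its end. C8-O3 breaks, and C8-S4 forms between the ring carbon and the sulfur at the other end of that chain. O3-C5 rises to a double bond, and C5-S4 drops to a single bond. New in the product are a carbonyl group, made of C5 and O3, and a sulfur bridge: S4 now bears C5 and the ring carbon C8, while C5 bears two sulfur atoms and the carbonyl oxygen. Gas phase, electronic energies, barriers from the reactant at its lowest located minimum; the geometries come from B3LYP-D3(BJ)/def2-SVP. Between M06-2X/def2-TZVP and ωB97M-V/def2-TZVP this step's barrier moves by -2.6 kcal/mol: from 46.6 kcal/mol to 44.0 kcal/mol. In its class the 253 steps computed alike have a median move of -2.6 kcal/mol; eight of ten moves range from -2.8 kcal/mol to -2.4 kcal/mol: this step lies inside that span. What carries over to a next step computed alike is the barrier at M06-2X/def2-TZVP plus the class's median, with an allowance of 0.2 kcal/mol, as an estimate of the barrier at ωB97M-V/def2-TZVP: in the class itself that held for eight of ten or more of the steps. If nothing is added, this step's barrier at M06-2X/def2-TZVP is 2.6 kcal/mol off the one at ωB97M-V/def2-TZVP; the median puts the sum at 44.0 kcal/mol, a distance of 0.0 kcal/mol: within the allowance. This step is itself among the 253 steps counted.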